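B: How high does the path climb in this step? `CCO[CH2:9][C:6][O:5]C>>CCO/[CH:9]=[CH:6]\[O:5]C`

A: The step drawn here, read from left to right, is a 1,2-shift of hydrogen in a singlet carbene.

B: Take the drawing atom by atom. What sits on the two reacting carbons?

A: C6 is the carbene carbon. It is bonded to C9 and to O5, which carries the methyl group, and it has no hydrogen of its own. C9 carries the ethoxy group and two hydrogens, and one of those hydrogens is H9.

B: And what has to change?

A: H9 moves from C9 to C6, so H9-C6 forms and H9-C9 breaks. The other hydrogen stays on C9, and C9-C6 rises to a double bond. Each oxygen group keeps its carbon.

B: That leaves three open questions. Where does H9 stand at the saddle point, how far have the bonds come there, and what happens to the charge on the two carbons?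

A: Start with the geometry. The optimised structure has 1.38 Å for H9-C6 and 1.32 Å for H9-C9 at the transition state.

B: Where between reactant and product does that structure lie?

A: The saddle point is central. Charges are IAO charges and bond orders are Wiberg bond orders in the IAO basis, at B3LYP-D3(BJ)/def2-SVP. On that scale, H9-C6 has made 41% of its change in bond order at the transition state, and H9-C9 has made 46% of its change in bond order.

B: What about the bonds that H9 does not touch, the link between the two carbons and the one from C6 to its oxygen?

A: The saddle point carries a bond order of 1.38 for C9-C6 and a bond order of 1.23 for C6-O5.

B: Now the charge. Which carbon gives some up on the way to the saddle point?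

A: The calculation pairs C9 with a charge of -0.10 e at the reactant end of the path with C9 with a charge of -0.02 e at the transition state. The partner carbon has C6 with a charge of -0.02 e at the reactant end of the path and C6 with a charge of -0.11 e at the transition state.

B: Does anything lie between the two ends, such as an intermediate?

A: The path runs in one stage.

B: Then back to the opening question. How high is the climb?

A: For the energies, what follows is electronic energy at ωB97X-D/def2-SVP on geometries from B3LYP-D3(BJ)/def2-SVP in the gas phase, with each barrier counted from the reactant at its lowest located minimum, wherever nothing else is named. The climb comes out as a barrier of 14.5 kcal/mol at ωB97X-D/def2-SVP//B3LYP-D3(BJ)/def2-SVP in the gas phase, in electronic energy, above the reactant at its lowest located minimum.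

B: And where does the step end?

A: The step ends with a -49.5 kcal/mol reaction energy at ωB97X-D/def2-SVP//B3LYP-D3(BJ)/def2-SVP in the gas phase, in electronic energy, between the reactant and the product, each at its lowest located minimum.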